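What could a forecaster see before any calculation? The structures, the bonds that change, the level and the medium; it saw no energy, no length and no charge. The reaction as drawn is `C/[N:4]=[C:1](\C)[CH2:8][CH2:7]C>>C[N:4]([C:1](C)=[CH2:8])[CH2:7]C`. On the left, N4 carries a methyl group and is double-bonded to C1, and C1 carries a second methyl group and the chain of C8 and C7, which ends in a third methyl group. On the right, C7 sits on N4 and C8 has become a methylene end. C7-N4 forms and C8-C7 breaks, while C8-C1 rises to a double bond and C1-N4 drops to a single bond. The four atoms N4, C1, C8 and C7 make up the ring of the transition state. None of this says what has to be known next: how high the climb is, how stretched the two partial bonds are, and where along the way the transition state sits.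

The forecaster reasoned that C7 had to be partly bonded to both C8 and N4. The forecaster argued that a shift of this kind would have no favourable orbital pathway unless C7 inverted. It reasoned that a primary alkyl carbon would offer no lone pair, no conjugation and no stabilizing substituent to ease the partial bonds. From these points the forecaster inferred a figure for the barrier. The forecaster expected the product to lie uphill of the reactant. It reasoned that the transition state should then be shifted toward the product side. It expected the forming C7-N4 bond to run ahead of the breaking C8-C7 bond. The forecaster concluded that the transition state would be late. It expected both partial bonds to be stretched and the carbon-nitrogen distance to be the shorter, and it guessed a length for each.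

How high is the climb? An energy needs a convention first. Unless something else is named, an energy here is an electronic energy at ωB97M-V/def2-TZVP on geometries from B3LYP-D3(BJ)/def2-SVP in the gas phase, and a barrier is counted from the minimum at the reactant end of the path. What does the step cost from end to end? The calculation reports a reaction energy of 10.1 kcal/mol in electronic energy between the minima at the two ends of the path at ωB97M-V/def2-TZVP//B3LYP-D3(BJ)/def2-SVP in the gas phase. The climb itself comes out as a 96.8 kcal/mol barrier in electronic energy above the minimum at the reactant end of the path at ωB97M-V/def2-TZVP//B3LYP-D3(BJ)/def2-SVP in the gas phase. The blind forecast of 65.0 kcal/mol for the barrier in electronic energy above the minimum at the reactant end of the path at ωB97M-V/def2-TZVP//B3LYP-D3(BJ)/def2-SVP in the gas phase lies 31.8 kcal/mol under the calculated value.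

How stretched are the partial bonds? For the bond being made, the computed path has C7-N4 measuring 1.45 Å at the product end of the path and C7-N4 measuring 2.21 Å at the transition state. The forecast of 2.10 Å for C7-N4 is 0.11 Å shorter than the calculated value and counts as a hit. For the bond being given up, the optimised structures have C8-C7 measuring 1.53 Å at the reactant end of the path and C8-C7 measuring 2.47 Å at the transition state. The forecast of 2.25 Å for C8-C7 is 0.22 Å shorter than the calculated value.

What happens to the charges meanwhile? Charges and bond orders need a definition of their own. Charges are IAO charges and bond orders are Wiberg bond orders in the IAO basis, at B3LYP-D3(BJ)/def2-SVP. The migrating carbon shows -0.22 e on C7 at the reactant end of the path and -0.14 e on C7 at the transition state. Its former partner shows -0.24 e on C8 at the reactant end of the path and -0.43 e on C8 at the transition state. Its new partner shows -0.30 e on N4 at the reactant end of the path and -0.28 e on N4 at the transition state.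

Where, then, does the transition state sit? The bonds that carry the shift show a C7-N4 bond order of 0.42 and a C8-C7 bond order of 0.41. The other two changing bonds carry a C8-C1 bond order of 1.35 and a C1-N4 bond order of 1.55. How far is that along each change? C7-N4 stands at 42% of its change in bond order, and C8-C7 stands at 60% of its change in bond order. At the transition state, C7-N4 is less advanced than C8-C7. The forecast that C7-N4 would run ahead does not hold. On average the two forming and breaking bonds stand at 51% of their change in bond order at the transition state. The blind forecast that the transition state would be late does not hold: the transition state is central.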